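`Fc1cc(F)cc(-c2ccccc2[C:8]2=[CH:6][C:5](=[O:9])[C:2](=[O:4])[O:10]2)c1`

O10-C2 and C2-C5 are the two bonds that have to break, and no bond has to be made, in `Fc1cc(F)cc(-c2ccccc2[C:8]2=[CH:6][C:5](=[O:9])[C:2](=[O:4])[O:10]2)c1>>Fc1cc(F)cc(-c2ccccc2[C:8]([CH:6]=[C:5]=[O:9])=[O:10])c1.[C-:2]#[O+:4]`. As drawn, from left to right, this step is a loss of carbon monoxide from a furan-2,3-dione to an alpha-oxoketene. The reactant `[O:9]=[C:5]1[CH:6]=[C:8](c2ccccc2-c2cc(F)cc(F)c2)[O:10][C:2]1=[O:4]` is built on a five-membered ring of C2, C5, C6, C8 and O10. C2 is a carbonyl carbon, double-bonded to O4, with single bonds to O10 and C5. C5 is a ketone carbon, double-bonded to O9. C6 bears the one hydrogen on the ring and is double-bonded to C8. C8 holds O10 and an aryl group. That aryl group is a benzene ring whose position next to the bond to C8 carries a second benzene ring, with fluorine at both meta positions. The products are `[O:9]=[C:5]=[CH:6][C:8](=[O:10])c1ccccc1-c1cc(F)cc(F)c1` and `[C-:2]#[O+:4]`. With C2 gone, O10 is bonded to C8 alone, and O10-C8 rises to a double bond, giving a ketone carbon at C8. C6-C8 drops to a single bond. C5-C6 rises to a double bond, and in the ketene C5 has double bonds to both C6 and O9. C2 and O4 depart as carbon monoxide, drawn with a triple bond, the formal negative charge on C2 and the formal positive charge on O4. No structure was relaxed in a solvent model: each such model acts on the gas-phase geometries as they are; one level serves throughout, B3LYP-D3(BJ)/def2-SVP, and the energies are electronic; each barrier stands above the reactant at its lowest located minimum. From the gas phase to a conductor-like polarizable continuum model of toluene this step's barrier goes from 28.7 kcal/mol to 30.2 kcal/mol, a shift of +1.5 kcal/mol with the change of medium. In the class as counted, 368 steps, the same change of medium shifts the barrier by +1.7 kcal/mol in the median, and by +0.9 kcal/mol to +2.0 kcal/mol in eight of ten; this step is one of the counted; it lies within that span. With a further step of the class in view, add 1.7 kcal/mol to the value in the gas phase, and the result estimates that step's barrier in the conductor-like model of toluene, plus or minus 0.8 kcal/mol, the span's greatest distance from the median; the margin speaks of the shift alone and leaves open whether the continuum model is right. For the step at hand, 28.7 kcal/mol plus 1.7 kcal/mol gives 30.4 kcal/mol, while the conductor-like model of toluene gives 30.2 kcal/mol, so that 0.2 kcal/mol lies between the two, inside the margin; the barrier in the gas phase, left as it is, lies 1.5 kcal/mol from the value computed in the conductor-like model of toluene.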